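On seeing `CC[CH:1]=[N+:4]=[N-:8].C[C:5]#[C:6]C1CCC1>>CC[C@@H:1]1[N:4]=[N:8][C:6](C2CCC2)=[C:5]1C`, the forecaster thought of the chain C1, N4, N8 as a three-atom dipole closing across the two-atom unit C5, C6.

The step drawn here, read from left to right, is a 1,3-dipolar cycloaddition of a diazo compound to an alkyne.

Partner A is `CC[CH:1]=[N+:4]=[N-:8]`, which bears C1, N4 and N8, and partner B is `C[C:5]#[C:6]C1CCC1`, which bears C5 and C6. The drawing of partner A places a positive formal charge on N4 and a negative formal charge on N8, and C1 carries an ethyl group and one hydrogen. Partner B is an alkyne with a methyl group on C5 and a four-membered cyclobutyl ring on C6. Two bonds form in the drawn step, C1-C5 and N8-C6, and they close a five-membered ring made of C1, N4, N8, C6 and C5. In that ring C1-N4 drops to a single bond, while N4-N8 and C5-C6 are drawn as double bonds. C1 keeps its ethyl group and its hydrogen, C5 keeps the methyl group, and C6 keeps the cyclobutyl ring. The drawing gives neither lengths nor energies. How long are the forming contacts at the transition state, what does that point look like, and how high is the barrier?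

The forecaster reasoned that C1 was the electron-rich end of the dipole. It argued that the alkyne carried no activating group and should take electrons from the filled orbital of the dipole into its own empty orbital. The forecaster expected the contact C1-C5 to be clearly shorter at the transition state than N8-C6. It thought the terminal nitrogen N8 would be the poorer donor, and it judged that the cyclobutyl group on C6 would hinder the approach on that side. The forecaster reasoned that the missing activation and the two substituents on the alkyne should make the climb from the complex of the two partners a demanding one. It reasoned that strong sigma bonds would replace weaker pi bonds, and it judged that the step should be strongly exergonic. The forecaster concluded that the transition state should be early, with both forming bonds still long against their final lengths.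

The calculation takes up the same questions in turn. The path has a single stage, and its saddle point carries a single imaginary frequency of 429i cm-1. Of the stretching of the two forming bonds in the imaginary mode, C1-C5 makes up 62%.

Take the carbon-carbon contact: the optimised structure has C1-C5 at 2.26 Å at the transition state, and the forecast of 2.22 Å for C1-C5 came out 0.04 Å too short, which counts as a hit. On the side of the terminal nitrogen, the saddle point shows N8-C6 at 2.34 Å. The forecast of 2.52 Å for N8-C6 came out 0.18 Å too long. For scale, the path closes with C1-C5 at 1.50 Å at the product end of the path and N8-C6 at 1.44 Å.

The next question concerns the bonding at the saddle point. Bond orders are Wiberg bond orders in the IAO basis and charges are IAO charges, at B3LYP-D3(BJ)/def2-SVP. The forming bonds appear there as C1-C5 with a bond order of 0.30 at the transition state and N8-C6 with a bond order of 0.24. Among the multiple bonds of the partners, the calculation has C1-N4 with a bond order of 1.30, C5-C6 with a bond order of 2.49 and N4-N8 with a bond order of 2.28. In terms of progress, C1-C5 stands at 29% of its change in bond order, and N8-C6 stands at 22% of its change in bond order. The two forming bonds have made 26% of their change in bond order on average. The pair comes with a synchronicity of 0.86 at the transition state. The blind forecast that the transition state would be early holds: the transition state is early.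

The frontier orbitals of the separate partners come next. Partner A has the HOMO of partner A at -5.7 eV at B3LYP-D3(BJ)/def2-SVP and the LUMO of partner A at -1.2 eV at B3LYP-D3(BJ)/def2-SVP. Partner B has the HOMO of partner B at -6.7 eV at B3LYP-D3(BJ)/def2-SVP and the LUMO of partner B at 1.2 eV at B3LYP-D3(BJ)/def2-SVP. The gap from the HOMO of partner B to the LUMO of partner A at B3LYP-D3(BJ)/def2-SVP, 5.5 eV, is smaller than the gap from the HOMO of partner A to the LUMO of partner B at B3LYP-D3(BJ)/def2-SVP, 6.9 eV. Between the partners at the saddle point, partner A has given up 0.08 e of charge at the transition state, and partner B has taken up 0.08 e of charge at the transition state. The path takes us from C1 with a charge of -0.25 e at the reactant end of the path to C1 with a charge of -0.13 e at the transition state. The terminal nitrogen runs from N8 with a charge of -0.17 e at the reactant end of the path to N8 with a charge of -0.12 e at the transition state.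

The energy of the step remains. What follows is free energy (harmonic, 1 M) at ωB97M-V/def2-TZVP on geometries from B3LYP-D3(BJ)/def2-SVP in the gas phase, with each barrier counted from the complex of the two partners, wherever nothing else is named. The overall step comes with a -44.6 kcal/mol reaction energy between the minima at the two ends of the path, in free energy (harmonic, 1 M) at ωB97M-V/def2-TZVP//B3LYP-D3(BJ)/def2-SVP in the gas phase. The height of the step comes out as a barrier of 24.5 kcal/mol above the complex of the two partners, in free energy (harmonic, 1 M) at ωB97M-V/def2-TZVP//B3LYP-D3(BJ)/def2-SVP in the gas phase. The blind forecast of 24.0 kcal/mol for the barrier in free energy (harmonic, 1 M) above the complex of the two partners at ωB97M-V/def2-TZVP//B3LYP-D3(BJ)/def2-SVP in the gas phase came out 0.5 kcal/mol too low, which counts as a hit.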